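The bonds to be made and broken are read from the labelled reaction `Fc1cc(F)cc(C[S:1][O:4][CH2:5][C:6]#[CH:2])c1>>Fc1cc(F)cc(C[S@:1]([CH:2]=[C:6]=[CH2:5])=[O:4])c1`. The step drawn here, read from left to right, is a [2,3]-sigmatropic rearrangement of a propargylic sulfenate to an allenyl sulfoxide. C2-S1 forms and C5-O4 breaks, and these are the two bonds that appear or vanish outright. Three further bonds change their drawn order: C6-C5 rises to a double bond, O4-S1 rises to a double bond, and C2-C6 drops from a triple to a double bond. In the reactant, the divalent sulfur S1 bears O4 and the methylene carbon of a benzyl group. The benzene ring of that group carries two fluorine atoms, each meta to the ring carbon that holds the methylene group. This benzyl group stays attached to S1 throughout, and none of its bonds changes. O4 links S1 to C5, a methylene carbon with two hydrogens. C5 is attached to C6, which has no hydrogen and is triply bonded to C2, the terminal alkyne carbon with one hydrogen. S1 and C2 thus stand at the two ends of an open chain of five atoms, and the new bond joins those ends. At the saddle point, these five reacting atoms form a ring. No hydrogen moves in this step, and neither drawn structure carries a formal charge. In the product, S1 bears three substituents: the benzyl group, the oxygen O4 and the allenyl carbon C2. The new allene unit runs through C2, C6 and C5, and C5 is now its terminal methylene carbon. S1 is drawn as a stereocentre with a defined configuration. Electronic energies in the gas phase, barriers from the reactant at its lowest located minimum; both levels on geometries from B3LYP-D3(BJ)/def2-SVP. -1.7 kcal/mol: by so much this step's barrier moves from M06-2X/def2-TZVP, 25.9 kcal/mol, to ωB97M-V/def2-TZVP, 24.2 kcal/mol. Eight of ten of the 42 steps of its class computed alike show a move between -2.4 kcal/mol and -1.3 kcal/mol, with a median of -1.7 kcal/mol: this step lies inside that span. Add the class's median to a barrier at M06-2X/def2-TZVP: in eight of ten or more of these steps the sum lay within 0.7 kcal/mol of the barrier at ωB97M-V/def2-TZVP; on a next step of the class allow for as much. For this step the sum is 24.2 kcal/mol and the barrier at ωB97M-V/def2-TZVP 24.2 kcal/mol: 0.0 kcal/mol apart, within the allowance; with nothing added the two barriers lie 1.7 kcal/mol apart; this step is one of the 42 steps counted.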